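In `C/[CH:6]=[C:5](\C)N.C[CH2:1][CH:8]=O>>C[CH:6]([C:5](C)(N)[CH:8]=O)[CH2:1]C` the bonds to be made are C1-C6 and C8-C5, and the bond to be broken is C1-C8. The class of this step gathers steps that start from two molecules, drawn from a public data set and recomputed at one level, in each of which, as here, two carbon-carbon bonds form, a carbon-carbon bond breaks and a carbon-carbon double bond becomes a single bond. Of a structure only the changing bonds, and which of them have an atom in common, decide on membership; 10 non-hydrogen atoms is the largest member's size. The enamine `C/[CH:6]=[C:5](\C)N` has its carbon-carbon double bond between C5 and C6. C5 carries a methyl group and an amino group; C6 carries a methyl group and one hydrogen. The aldehyde `C[CH2:1][CH:8]=O` is propanal. Its formyl carbon C8 holds one hydrogen and a double bond to oxygen, and it is singly bonded to C1, a methylene carbon that carries a methyl group. C1-C8 breaks, C1-C6 forms at the end of the double bond that bears the hydrogen, C8-C5 forms at the end that bears the amino group, and C5-C6 drops to a single bond. At the saddle point the reacting atoms C1, C6, C5 and C8 form a ring of four atoms. In the product `C[CH2:1][CH:6](C)[C:5](C)(N)[CH:8]=O`, C6 bears an ethyl group, a methyl group and one hydrogen, and C5 bears a formyl group, a methyl group and an amino group. B3LYP-D3(BJ)/def2-SVP, gas phase, for energies, geometries and harmonic frequencies alike; in this class two molecules meet at the saddle point, and both barriers count from the separated molecules. At absolute zero the vibrations still hold energy, the zero-point energy; its change up to the saddle point corrects the electronic barrier. This step's barrier is 66.1 kcal/mol in electronic energy and 67.0 kcal/mol with zero-point energy: a correction of +0.9 kcal/mol. The class is counted over 186 steps: their median correction is +0.9 kcal/mol, and four in five of them fall between +0.1 kcal/mol and +1.5 kcal/mol; the step told here lies inside that range. A margin of 0.8 kcal/mol around the electronic barrier plus 0.9 kcal/mol took in at least four in five of these steps: keep it for a further step. On this step the rule predicts 67.0 kcal/mol, the calculation finds 67.0 kcal/mol, 0.0 kcal/mol away, inside the margin.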